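`C[C:2]1(C)[CH2:9][N:5](c2cccc(C#N)c2)[C:3]1=O`

The bonds that have to be made and broken come down, as drawn, to C2-C3 and C9-N5, both of which break in `C[C:2]1(C)[CH2:9][N:5](c2cccc(C#N)c2)[C:3]1=O>>C[C:2](C)=[CH2:9].N#Cc1cccc([N:5]=[C:3]=O)c1`. As drawn, from left to right, this step is a [2+2] cycloreversion of a beta-lactam to an alkene and an isocyanate. The reactant carries a four-membered ring whose atoms run in the order C2, C3, N5, C9 and back to C2. C3 is the carbonyl carbon of the lactam: it holds a double bond to its oxygen outside the ring, and it is joined to N5 by the amide link and to C2 by a carbon-carbon single bond. C2 is a quaternary carbon with two methyl groups, bonded in the ring to C3 and C9. C9 is a methylene group lying between C2 and N5. N5 bears no hydrogen; its three neighbours are C3, C9 and a phenyl ring, and that ring has a cyano group meta to N5. The two bonds that break, C2-C3 and C9-N5, share no atom. In the products C2-C9 rises to a double bond and N5-C3 rises to a double bond. The alkene has C2 with its two methyl groups doubly bonded to C9, now a terminal methylene group. In the isocyanate, C3 bears N5 and the oxygen, each by a double bond, and N5 bears C3 and the phenyl ring. In this class one molecule passes through the saddle point; level, geometries and harmonic frequencies: B3LYP-D3(BJ)/def2-SVP, gas phase; both barriers count from the reactant at its lowest located minimum. Zero-point energy is what a molecule's vibrations keep at absolute zero; a barrier takes in its change from starting point to saddle point. The electronic barrier of this step, 56.9 kcal/mol, becomes 53.8 kcal/mol with zero-point energy: the correction amounts to -3.1 kcal/mol. Four in five corrections among 46 counted steps of this class fall between -3.5 kcal/mol and -2.5 kcal/mol; the median is -3.3 kcal/mol; the step told here lies inside that range. Once 3.3 kcal/mol was taken off, the electronic barrier came within the margin, 0.8 kcal/mol, of the barrier with zero-point energy in at least four of five counted steps; estimate a further step likewise. Tried on this step: 56.9 kcal/mol with 3.3 kcal/mol taken off comes to 53.6 kcal/mol; the calculation gives 53.8 kcal/mol: 0.2 kcal/mol off, inside the margin.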